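Which bonds have to be made and which broken in `F[C:6]F.C[C:4](C)=[CH2:2]>>C[C:4]1(C)[C:6](F)(F)[CH2:2]1`, and what stands on each side?

As drawn, from left to right, this step is an addition of a singlet carbene to an alkene (cyclopropanation).

The bonds are the place to start. Two bonds are made, C6-C2 and C6-C4, and C6 is the carbon in both of them. None breaks; C2-C4 drops to a single bond. On the left stand two molecules. The carbene `F[C:6]F` is one carbon, C6, with two fluorines on it and no other neighbours. The alkene `[CH2:2]=[C:4](C)C` has its double bond between C2 and C4: C2 is a methylene end with two hydrogens, and C4 carries two methyl groups. On the right stands one molecule, `CC1(C)CC1(F)F`, a cyclopropane, which is a three-membered ring of carbon. The two fluorines share one ring carbon, the two methyl groups share another, and the third ring carbon is a methylene.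

By reaction energy is meant the difference between the separate, relaxed molecules of the two sides; both levels are run on one set of geometries, from B3LYP-D3(BJ)/def2-SVP; electronic energies in the gas phase are used throughout. For this step the calculation gives a reaction energy of -52.3 kcal/mol at B3LYP/def2-SVP and of -55.5 kcal/mol at B3LYP-D3(BJ)/def2-SVP: a shift of -3.2 kcal/mol. Within the class, over 134 counted steps, the median shift is -4.2 kcal/mol and eight of ten fall between -7.1 kcal/mol and -3.4 kcal/mol; this step, one of those counted, lies over that span. As to a further step of the class, the estimate of the reaction energy at B3LYP-D3(BJ)/def2-SVP is the value at B3LYP/def2-SVP less 4.2 kcal/mol, usually to within 2.9 kcal/mol (how far the span above reaches from its median); the margin tells how well the one level can stand in for the other in this class, not how accurate either is. For this step the rule yields -52.3 kcal/mol less 4.2 kcal/mol, that is -56.5 kcal/mol, where B3LYP-D3(BJ)/def2-SVP gives -55.5 kcal/mol, 1.0 kcal/mol away, inside the margin; a step beyond the span's end nearer the median can still lie inside the margin, which is the span's longer side.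

How often such an estimate holds was counted on some computed cases of the class; for further cases it may hold less often.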